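`CC[CH:4]=[N+:8]=[N-:7].FC(F)[C:1]#[CH:5]>>CC[C@H:4]1[N:8]=[N:7][C:1](C(F)F)=[CH:5]1`

`CC[CH:4]=[N+:8]=[N-:7].c1coc([C:1]#[CH:5])n1>>CC[C@@H:4]1[N:8]=[N:7][C:1](c2ncco2)=[CH:5]1`

One class holds both reactions shown: taken from left to right as drawn, either one is a 1,3-dipolar cycloaddition of a diazo compound to an alkyne.

Both the difluoromethyl member and the oxazol-2-yl member start from the same diazo compound. Its carbon C4 carries the ethyl group and one hydrogen and is double-bonded to N8, which is double-bonded to the end nitrogen N7; N8 bears a formal plus charge and N7 a formal minus charge. The partner on the left-hand side of each reaction is an alkyne with a triple bond between C1 and C5, and C5 carries a hydrogen. On the right-hand side of each reaction stands one molecule, a five-membered ring of C4, N8, N7, C1 and C5 with no formal charges. Two bonds are new there: C4-C5 forms and N7-C1 forms. C4-N8 drops to a single bond, and C5-C1 drops to a double bond. The one group changed is the substituent on C1. In the difluoromethyl member, a carbon with two fluorines and a hydrogen is bonded to C1. In the oxazol-2-yl member, C1 is bonded to the carbon lying between oxygen and nitrogen in a five-membered oxazole ring. On both sides of each reaction the group sits directly on C1, one of the atoms whose bonds change.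

For both members the reaction energy is taken between the separate, relaxed molecules of the two sides, right-hand side less left-hand side; what is compared throughout is the electronic reaction energy at B3LYP-D3(BJ)/def2-SVP; two reaction energies within 1.0 kcal/mol of each other are too close to call; otherwise the more negative one is named as the lower; in the solvent model no structure is relaxed again: reactants and products stand as optimised in the gas phase.

In the gas phase the difluoromethyl member shows a reaction energy of -60.3 kcal/mol, the oxazol-2-yl member one of -59.2 kcal/mol: a difference of 1.1 kcal/mol, and the difluoromethyl member lies lower.

The reaction energies in a conductor-like polarizable continuum model of toluene are -60.7 kcal/mol (the difluoromethyl member) and -59.6 kcal/mol (the oxazol-2-yl member); the difference comes to 1.1 kcal/mol, and the lower value belongs to the difluoromethyl member.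

Run the oxazol-2-yl member's reaction forwards and the difluoromethyl member's backwards, on paper: the energy of that exchange is the oxazol-2-yl member's reaction energy less the difluoromethyl member's.

The step from the gas phase to the conductor-like model of toluene changes the reaction energy of the difluoromethyl member by -0.4 kcal/mol and that of the oxazol-2-yl member by -0.4 kcal/mol: the difference stays at +1.1 kcal/mol, the same to the tenth.

In this class, where 329 pairs of 315 reactions are counted, 0.3 kcal/mol is the median size of a difference's change, 0.5 kcal/mol that of a reaction energy's shift; in eight pairs out of ten the change is 0.8 kcal/mol or less; of 261 pairs with a lower member in the gas phase, that member is still the lower in the conductor-like model of toluene in 241, the other one in none, and the call is too close in 20; this pair was itself counted.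

If a further pair from the class is to be judged, take the difference in the conductor-like model of toluene to be its value in the gas phase: within 0.8 kcal/mol of that value eight times out of ten; the ranking is kept in 241 of 261 ranked pairs; single reaction energies are shifted more, but less than twice as much: 0.5 kcal/mol against 0.3 kcal/mol in the median; what is measured is the change of medium, not the error of the continuum model.

In this pair the difference is the same to the tenth at both settings, within the rule's 0.8 kcal/mol; in the gas phase as in the conductor-like model of toluene, the lower reaction energy belongs to the difluoromethyl member.

How often such an estimate holds was counted on some computed cases of the class; for further cases it may hold less often.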